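The groups at the reacting atoms can be read from `C1CCC([NH2+:5][BH3-:7])C1.C[N:6]=[CH2:2]>>C1CCC([NH:5][BH2:7])C1.C[NH:6][CH3:2]`: N5 carries a five-membered carbon ring through one ring carbon, two hydrogens including H5, and a formal positive charge, and it is bonded to B7, which carries three hydrogens including H7 and a formal negative charge. In the second molecule, N6 carries a methyl group and is joined by a double bond to C2, a methylene end. As drawn, from left to right, this step is a transfer of two hydrogens from an amine borane to an imine. The hydrogen H5 departs from nitrogen as H5-N5 breaks, and H7 departs from boron as B7-H7 breaks. H5-N6 forms at the imine nitrogen, H7-C2 forms at the imine carbon, and C2-N6 drops to a single bond. In the products, N5 and B7 are neutral, with one hydrogen on N5 and two on B7, and C2 is a methyl carbon, which leaves N6 with two methyl groups and one hydrogen. Barriers from the separated molecules, in electronic energy, in the gas phase, on geometries optimised at B3LYP-D3(BJ)/def2-SVP. At B3LYP-D3(BJ)/def2-SVP this step's barrier is 5.2 kcal/mol, at B3LYP-D3(BJ)/def2-TZVP 9.8 kcal/mol: a move by +4.6 kcal/mol. In its class 122 steps are computed alike, median move +4.6 kcal/mol; eight of ten are found in the span from +4.1 kcal/mol to +5.8 kcal/mol: this step lies inside that span. The B3LYP-D3(BJ)/def2-TZVP barrier of a next step computed alike is estimated from its B3LYP-D3(BJ)/def2-SVP barrier by adding the class's median, and 1.2 kcal/mol is the allowance: no fewer than eight of ten counted steps lay within the allowance. This step's own barriers, 5.2 kcal/mol at B3LYP-D3(BJ)/def2-SVP and 9.8 kcal/mol at B3LYP-D3(BJ)/def2-TZVP, differ by 4.6 kcal/mol; after the median is added the sum, 9.8 kcal/mol, stands 0.0 kcal/mol away, within the allowance. This step is one of the 122 steps counted.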